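Here is the step on the board, so you can read it with me: `CO[C:6]1=[C:4](OC(C)=O)[C@@H:5]2CC[C@H:1]1[C:3]2=[O:2]>>CO[C:6]1=[CH:1]CC[CH:5]=[C:4]1OC(C)=O.[C-:3]#[O+:2]`. The forecaster pictured C3 as a one-carbon ketone bridge that should leave as carbon monoxide. The step drawn here, read from left to right, is a cheletropic loss of carbon monoxide from a cyclic ketone to a diene.

What do you see in the drawing? The reactant holds a six-membered ring with one double bond. C3 carries O2 and spans C1 and C5 of that ring, while C6 and C4 share the double bond. C6 bears the methoxy group and C4 the acetoxy group. So C1 stands next to the methoxy carbon and C5 next to the acetoxy carbon. Which bonds must change? C5-C3 and C1-C3 break, C5-C4 and C6-C1 rise to a double bond, C3-O2 rises to a triple bond, and C4-C6 drops to a single bond.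

How hard should this loss be? The forecaster argued that this frame should have little to release, which is mistaken, since the bridged bicycle is markedly strained. From its premise the forecaster reasoned that the gain of conjugation would be the main drive. The forecaster expected the two oxygen groups to help the carbons as the bonds loosen, and it expected that help to trim the barrier slightly.

Would the two bonds stretch alike? The forecaster reasoned that they need not. It judged methoxy the stronger donor, and it argued that C1 should therefore bear partial positive or radical character more easily, which is probably mistaken: methoxy sits on the middle carbon of the allyl unit left by breaking C1-C3, and its donation would favour such character at C5 instead. On the forecaster's premise, C1-C3 should be the longer bond at the saddle point, with C5-C3 stretched as well.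

And how far along should that saddle point stand? The forecaster reasoned that a near-neutral reaction enthalpy beside that barrier should put it roughly midway, and it concluded that the transition state would be central.

Now to the calculation, and to the energy of the climb. The level is ωB97M-V/def2-TZVP//B3LYP-D3(BJ)/def2-SVP in the gas phase and the energies are given in enthalpy, unless something else is named; a barrier is counted from the minimum at the reactant end of the path. How high is it, then? On the geometries optimised at B3LYP-D3(BJ)/def2-SVP, the saddle point's and those of the minima on both sides, the barrier in enthalpy above the minimum at the reactant end of the path in the gas phase comes to 31.8 kcal/mol at B3LYP-D3(BJ)/def2-SVP, 28.1 kcal/mol at B3LYP-D3(BJ)/def2-TZVP, 35.2 kcal/mol at PBE0-D3(BJ)/def2-TZVP, 36.7 kcal/mol at ωB97X-D/6-311+G(d,p) and 34.7 kcal/mol at ωB97M-V/def2-TZVP. The blind forecast of 39.0 kcal/mol for the barrier in enthalpy above the minimum at the reactant end of the path at ωB97M-V/def2-TZVP//B3LYP-D3(BJ)/def2-SVP in the gas phase was 4.3 kcal/mol too high. And the step from end to end? The whole step has a reaction energy in enthalpy between the minima at the two ends of the path at ωB97M-V/def2-TZVP//B3LYP-D3(BJ)/def2-SVP in the gas phase that comes to -1.0 kcal/mol.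

Now the saddle point itself, which carries a single imaginary frequency of 486i cm-1. On the acetoxy side the path starts with C5-C3 at 1.54 Å at the reactant end of the path and arrives at C5-C3 at 2.07 Å at the transition state. The forecast of 2.05 Å for C5-C3 was 0.02 Å too short, which counts as a hit. What about the methoxy side? There the path runs from C1-C3 at 1.55 Å at the reactant end of the path to C1-C3 at 2.09 Å at the transition state. The forecast of 2.25 Å for C1-C3 was 0.16 Å too long. Side by side, C5-C3 at the transition state, 2.07 Å, and C1-C3, 2.09 Å, are about the same.

Now to the bonding. The bond orders are of Wiberg's kind, in the IAO basis and the charges are IAO charges, at B3LYP-D3(BJ)/def2-SVP. Where do the two breaking bonds stand? The structure has C5-C3 with a bond order of 0.42 at the transition state and C1-C3 with a bond order of 0.41. Around the ring you meet C5-C4 with a bond order of 1.34, C6-C1 with a bond order of 1.31 and C4-C6 with a bond order of 1.30. The departing carbonyl has C3-O2 with a bond order of 2.20. Its carbon goes from 0.40 e on C3 at the reactant end of the path to 0.18 e on C3 at the transition state. The path runs in one stage, and along the path C1-C3 and C5-C3 change together. How far have the two bonds come? C5-C3 has made 54% of its change in bond order at the transition state, and C1-C3 has made 55% of its change in bond order. The blind forecast that the transition state would be central holds: this is a central transition state.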